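`Clc1ccc([C:6](=[CH2:2])[N-:8][N+:9]#[C:1]c2ccccc2)cc1`

Note to self, reading the drawing: C1 carries a plain phenyl ring, C6 carries a phenyl ring with chlorine para to the attachment point, and C2 is a bare methylene end. The reaction as drawn is `Clc1ccc([C:6](=[CH2:2])[N-:8][N+:9]#[C:1]c2ccccc2)cc1>>Clc1ccc([C:6]2=[N:8][N:9]=[C:1](c3ccccc3)[CH2:2]2)cc1`. The step drawn here, read from left to right, is a 1,5-electrocyclisation of an N-vinyl nitrile imine. Left side: one open chain, strung C2, C6, N8, N9, C1 from end to end, with a formal minus on N8, a formal plus on N9, and no net charge. Among the heavy atoms, C2 has only C6 as a partner, and C1 has N9 and one carbon of the phenyl ring. Right side: one molecule with no formal charges, built on a five-membered ring of three carbons and two adjacent nitrogens. The atoms are the same on both sides, so one molecule gives one isomer and nothing is lost or taken up. C1-C2 is the new bond, and it closes the ring. Nothing is gone: no pair of atoms bonded on the left stands apart on the right. Bond orders in the chain change as drawn. C6-C2 drops to a single bond. N8-C6 rises to a double bond. C1-N9 is triple on the left and double on the right. C2 is bonded to C1 and C6 and is the one ring atom with hydrogens, two of them. The two levels differ in how the energy is computed, not in the structures: the geometries are those of B3LYP-D3(BJ)/def2-SVP; each reaction energy is taken between the reactant and the product, each at its lowest located minimum; the comparison is of electronic energies in the gas phase. This step's reaction energy is -40.2 kcal/mol at B3LYP/def2-SVP and -42.2 kcal/mol at B3LYP-D3(BJ)/def2-SVP: the reaction energy shifts by -2.0 kcal/mol. Among the 133 steps counted for this class, the shift has a median of -1.5 kcal/mol, eight of ten from -2.1 kcal/mol to -0.7 kcal/mol; this step is among those counted and lies inside that span. On a further step of the class, its reaction energy at B3LYP/def2-SVP less 1.5 kcal/mol stands for the one at B3LYP-D3(BJ)/def2-SVP, allowing 0.8 kcal/mol (how far that span reaches from its median); such a margin covers the move from one level to the other and says nothing of the error left at the second. On this step: -40.2 kcal/mol less 1.5 kcal/mol gives -41.7 kcal/mol; the calculation at B3LYP-D3(BJ)/def2-SVP has -42.2 kcal/mol; the two values lie 0.5 kcal/mol apart, inside the margin. With the geometries unchanged, a better level, ωB97M-V/def2-TZVP, gives this step a reaction energy of -52.5 kcal/mol.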